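In `COC(=O)[C@@:3]12[C@@](C)(Cl)C[C@@H:7]([CH:9]=[CH:4]1)[O:6][C:5]2=O>>COC(=O)[C:3]1=[CH:4][CH:9]=[CH:7]C[C@]1(C)Cl.O=[C:5]=[O:6]`, C3-C5 and C7-O6 are the two bonds that break, while C3-C4, C9-C7 and O6-C5 each rise to a double bond and C4-C9 drops to a single bond. As drawn, from left to right, this step is a retro-Diels-Alder loss of carbon dioxide from the bicyclic adduct of a 2-pyrone and an alkene. The reactant, `COC(=O)[C@@:3]12[C@@](C)(Cl)C[C@@H:7]([CH:9]=[CH:4]1)[O:6][C:5]2=O`, has C3 and C7 as its bridgeheads, and three bridges of two atoms each run between them. One bridge is the drawn double bond between C4 and C9, with C4 on C3 and C9 on C7. Another is the lactone: the carbonyl carbon C5 stands on C3, and its ring oxygen O6 stands on C7. The remaining bridge is a saturated pair of carbons: a quaternary carbon bearing a methyl group and a chlorine atom stands on C3, and a methylene group stands on C7. Any two bridges close a six-membered ring with the bridgeheads. Beyond its three ring bonds, C3 bears the methyl ester group, and C7 bears one hydrogen. The lactone bridge departs as `O=[C:5]=[O:6]`, in which C5 bears two oxygens. What is new in the six-membered carbocycle of `COC(=O)[C:3]1=[CH:4][CH:9]=[CH:7]C[C@]1(C)Cl` is a conjugated diene running along C3, C4, C9 and C7, with the ester group now on a doubly bonded C3. The geometries come from B3LYP-D3(BJ)/def2-SVP; the barriers, electronic energies in the gas phase, count from the reactant at its lowest located minimum. The barrier of this step: 27.9 kcal/mol at B3LYP-D3(BJ)/def2-SVP; 25.7 kcal/mol at B3LYP-D3(BJ)/def2-TZVP; the move, -2.2 kcal/mol. The 244 steps of its class computed alike show -2.4 kcal/mol in the median for that change, eight of ten between -3.0 kcal/mol and -1.9 kcal/mol: this step lies inside that span. What carries over to a next step computed alike is the barrier at B3LYP-D3(BJ)/def2-SVP plus the class's median, with an allowance of 0.6 kcal/mol, as an estimate of the barrier at B3LYP-D3(BJ)/def2-TZVP: it held in eight of ten or more of these steps. With nothing added this step's barriers at B3LYP-D3(BJ)/def2-SVP and at B3LYP-D3(BJ)/def2-TZVP lie 2.2 kcal/mol apart; with the median added the sum reads 25.5 kcal/mol and misses by 0.2 kcal/mol: within the allowance. This step belongs to the 244 steps counted. On the same geometries the more reliable ωB97M-V/def2-TZVP gives this step a barrier of 34.7 kcal/mol.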